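`Clc1ccc([C:7]2=[CH:4][C@H:3]3O[C@@H:1]2[CH:9]=[CH:5]3)cc1`

Let us stand at the board and read the drawing. The chlorophenyl group sits on C7, and C7 is double-bonded to C4, which carries one hydrogen. C1 and C3 are the two bridgeheads. The ring oxygen links them, C1 is joined to C7, and C3 is joined to C4. C9 and C5 each carry one hydrogen, are double-bonded to each other and span the two bridgeheads on the other side. Written out, the step is `Clc1ccc([C:7]2=[CH:4][C@H:3]3O[C@@H:1]2[CH:9]=[CH:5]3)cc1>>Clc1ccc(-[c:7]2[cH:4][cH:3]o[cH:1]2)cc1.[CH:5]#[CH:9]`. As drawn, from left to right, this step is a retro-Diels-Alder loss of an alkyne from a 7-oxanorbornadiene to a furan. We see that two bonds break, C3-C5 and C1-C9. C5 and C9 leave as the alkyne, while C1, C3, C4, C7 and the oxygen stay behind in the furan ring.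

What should such a molecule do? The forecaster reasoned that both fragments would be strongly stabilized and that the fragmentation would run downhill. It expected the forming furan ring to lower the barrier. The forecaster reasoned that building the triple bond would keep the barrier from being trivial. The forecaster reasoned that the aryl group on C7 would stabilize charge or radical character developing at C7 and C1, a mistaken premise, since breaking C1-C9 would put such character on C1 and C4, the ends of an allyl unit, and not on the middle carbon C7. On that premise it expected C1-C9 to run a little ahead of C3-C5. The forecaster judged this asymmetry to be small and expected a single stage with one transition state. The forecaster judged that a downhill fragmentation would have an early transition state, before the midpoint of bond cleavage.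

Now we walk the path from the reactant end. What follows is electronic energy at B3LYP-D3(BJ)/def2-SVP in the gas phase wherever nothing else is named, with each barrier counted from the minimum at the reactant end of the path. For the two breaking bonds we need one more convention: the bond orders are of Wiberg's kind, in the IAO basis. Take C3-C5 and C1-C9 at the crest of the climb: 51% into the stretch of the path in which the bonds change, the electronic energy at B3LYP-D3(BJ)/def2-SVP in the gas phase stands at 37.0 kcal/mol above the minimum at the reactant end of the path; C3-C5 is 2.21 Å long (bond order 0.38), C1-C9 is 2.08 Å long (0.44). For the climb as a whole we have a barrier of 37.0 kcal/mol in electronic energy above the minimum at the reactant end of the path at B3LYP-D3(BJ)/def2-SVP in the gas phase. Beside it stands a barrier of 41.7 kcal/mol in electronic energy above the minimum at the reactant end of the path at ωB97M-V/def2-TZVP//B3LYP-D3(BJ)/def2-SVP in the gas phase. For the height, the blind forecast of 30.0 kcal/mol for the barrier in electronic energy above the minimum at the reactant end of the path at B3LYP-D3(BJ)/def2-SVP in the gas phase was 7.0 kcal/mol too low.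

Where does the transition state lie? The transition state lies at 52% of the stretch of the path in which the bonds change. The blind forecast that the transition state would be early does not hold: judged by how far the bond changes have come, the transition state is central.

Now the two breaking bonds along the stretch. C3-C5 reaches half of its change at 43% of the stretch of the path in which the bonds change; C1-C9 reaches half of its change at 48% of that stretch. On the sequence, the blind forecast that C1-C9 would change before C3-C5 along the path is one that the numbers lean against: they put C3-C5 ahead, though not by enough on every measure for a firm call. The forecast that the path would run in one stage holds: the path has a single stage.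

Then we return to C3-C5 and C1-C9: 99% into the stretch of the path in which the bonds change, the electronic energy at B3LYP-D3(BJ)/def2-SVP in the gas phase stands at 21.3 kcal/mol above the minimum at the reactant end of the path; C3-C5 is 2.66 Å long (bond order 0.05), C1-C9 is 2.60 Å long (0.05). At 99% of that stretch the path is not yet at its end: the energy there lies 9.7 kcal/mol above the minimum at the product end of the path. The calculation gives a reaction energy of 11.6 kcal/mol in electronic energy between the minima at the two ends of the path at B3LYP-D3(BJ)/def2-SVP in the gas phase. The forecast that the fragmentation would run downhill does not hold in electronic energy at this level.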